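A: Start from the drawing, `[H]/[N:8]=[N:9]\[N:5](O)[CH:3](C)[CH2:1]C`. N5 carries a hydroxy group and sits between C3 and N9. C3 bears a methyl group, and so does its neighbour C1, which also holds H1. At the other end of the nitrogen chain, N8 is doubly bonded to N9 and has one hydrogen of its own.

B: And the products?

A: The alkene `C/[CH:1]=[CH:3]/C` and the nitrogen fragment `[NH2:8]/[N:9]=[N:5]\O`. H1 has to travel: C1-H1 breaks and N8-H1 forms. C3-N5 breaks as well. C1-C3 rises to a double bond, N5-N9 rises to a double bond, and N8-N9 drops to a single bond. The reacting atoms H1, C1, C3, N5, N9 and N8 close a ring of six at the transition state.

B: What would one say of it from the structures alone?

A: The forecaster reasoned that a carbon-hydrogen bond and a carbon-nitrogen bond must be given up at once, and it reasoned that cyclic eliminations of this kind call for heating. It thought the hydroxy group on N5 would weaken C3-N5 and that N8 would accept H1 readily. From that the forecaster inferred its value for the barrier.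

B: And the sequence of events?

A: The forecaster argued that one hydrogen passing between two heavy atoms should couple the loss of C1-H1 to the making of N8-H1, so it expected those two to change together. It expected the cleavage of C3-N5 to trail the hydrogen transfer, which to the forecaster gave a path in two stages. The transition state was expected midway between the two ends.

B: Then walk the path. Conventions first.

A: For the energies: unless something else is named, an energy here is an electronic energy at B3LYP-D3(BJ)/def2-SVP in the gas phase, and a barrier is counted from the minimum at the reactant end of the path. For the bonding, by bond order is meant the Wiberg bond order in the IAO basis, by charge the IAO charge.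

B: Where do H1 and the three bonds stand near the start of the stretch?

A: 2% into the stretch of the path in which the bonds change, the electronic energy at B3LYP-D3(BJ)/def2-SVP in the gas phase stands at 21.9 kcal/mol above the minimum at the reactant end of the path; N8-H1 is 2.11 Å long (bond order 0.02), C1-H1 is 1.10 Å long (0.92), C3-N5 is 1.68 Å long (0.83).

B: Now the top. How high is it?

A: The calculation finds a 48.7 kcal/mol barrier in electronic energy above the minimum at the reactant end of the path at B3LYP-D3(BJ)/def2-SVP in the gas phase. Beside it stands a 53.0 kcal/mol barrier in electronic energy above the minimum at the reactant end of the path at ωB97M-V/def2-TZVP//B3LYP-D3(BJ)/def2-SVP in the gas phase.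

B: Against the estimate?

A: The blind forecast of 33.0 kcal/mol for the barrier in electronic energy above the minimum at the reactant end of the path at B3LYP-D3(BJ)/def2-SVP in the gas phase came out 15.7 kcal/mol too low.

B: Where on the path does that top lie?

A: In the calculation, the transition state comes at 67% of the stretch of the path in which the bonds change. As to its character, the blind forecast that the transition state would be central holds: judged by how far the bond changes have come, the transition state is central.

B: Look at H1 just beyond the top, between its two partners, and at the gap from C3 to N5.

A: 75% into the stretch of the path in which the bonds change, the electronic energy at B3LYP-D3(BJ)/def2-SVP in the gas phase stands at 45.2 kcal/mol above the minimum at the reactant end of the path; N8-H1 is 1.27 Å long (bond order 0.55), C1-H1 is 1.46 Å long (0.32), C3-N5 is 2.33 Å long (0.18). The forecast that the cleavage of C3-N5 would trail the hydrogen transfer does not hold: here C3-N5 is further broken than C1-H1.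

B: Does the profile show anything besides one climb and one descent?

A: On the shape of the path: the blind forecast that the path would run in two stages does not hold: the path has a single stage.

B: And H1 leaving C1 against H1 arriving at N8?

A: The forecast that the two bonds would change together along the path is left without a verdict here.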